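In the step `C1C[C:7](=[O+:3][O-:8])C1.COCC1([SH:6])CC1>>COCC1([S:6][C:7]2([O:3][OH:8])CCC2)CC1`, the new bonds C7-S6 and O8-H6 form and S6-H6 breaks, while C7-O3 drops to a single bond. The step drawn here, read from left to right, is an addition of the S-H bond of a single thiol molecule across a carbonyl oxide, computed in the gas phase. Of the two molecules, partner A is `[O-:8][O+:3]=[C:7]1CCC1`, which bears O3, C7 and O8, and partner B is `COCC1([SH:6])CC1`, which bears H6 and S6.

Partner A carries a four-membered carbon ring. C7 belongs to that ring and is doubly bonded to O3, which bears the formal positive charge and is singly bonded to O8, the atom with the formal negative charge. Partner B carries a three-membered carbon ring. One ring carbon bears a methoxymethyl group and also S6, the atom that holds H6. The two atoms that S6 and H6 have to reach, C7 and O8, stand with O3 between them. Three questions stay open. How far has each bond come at the transition state? Does the passage of H6 from S6 to O8 run apart from the approach of S6 to C7? Which partner gives electrons to the other?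

The optimised transition state has lengths of 2.77 Å for C7-S6 and 1.48 Å for O8-H6 and 1.49 Å for S6-H6 at the transition state. The path starts from S6-H6 at 1.38 Å at the reactant end of the path and ends with C7-S6 at 1.86 Å at the product end of the path and O8-H6 at 0.98 Å. Bond orders are Wiberg bond orders in the IAO basis and charges are IAO charges, at B3LYP-D3(BJ)/def2-SVP. On that scale the transition state holds C7-S6 with a bond order of 0.18 at the transition state, O8-H6 with a bond order of 0.26 and S6-H6 with a bond order of 0.70. On average the three forming and breaking bonds stand at 21% of their change in bond order, and the transition state is early. For the two bonds at H6, along the path O8-H6 and S6-H6 change together, and the path runs in one stage.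

The frontier orbitals offer two pairings for the flow of electrons. The gap from the HOMO of partner B to the LUMO of partner A at B3LYP-D3(BJ)/def2-SVP, 4.5 eV, is smaller than the gap from the HOMO of partner A to the LUMO of partner B at B3LYP-D3(BJ)/def2-SVP, 6.7 eV. Partner A has given up 0.04 e of charge at the transition state, and partner B has taken up 0.04 e of charge at the transition state.

What does it take to bend each partner into shape? Here the level is ωB97M-V/def2-TZVP//B3LYP-D3(BJ)/def2-SVP in the gas phase, energies are told in electronic energy and a barrier is measured from the separated molecules, save where something else is named. The electronic distortion energy of partner A at B3LYP-D3(BJ)/def2-SVP in the gas phase, 6.3 kcal/mol, and that of partner B, 6.1 kcal/mol, are about the same. Against this cost stands an electronic interaction energy of -25.7 kcal/mol between the two distorted partners at the transition state at B3LYP-D3(BJ)/def2-SVP in the gas phase.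

How high is the step as a whole? The calculation gives a -7.2 kcal/mol barrier at ωB97M-V/def2-TZVP//B3LYP-D3(BJ)/def2-SVP in the gas phase, in electronic energy, above the separated molecules. The climb itself comes out as a 5.0 kcal/mol barrier at ωB97M-V/def2-TZVP//B3LYP-D3(BJ)/def2-SVP in the gas phase, in electronic energy, above the complex of the two partners. The separated molecules first bind to a complex that lies 12.2 kcal/mol below them; the saddle point lies above that complex and below the separated molecules: hence the minus sign. Where does the step end? The path ends with a reaction energy of -52.1 kcal/mol at ωB97M-V/def2-TZVP//B3LYP-D3(BJ)/def2-SVP in the gas phase, in electronic energy, between the separate, relaxed molecules of the two sides.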